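`[N-:3]=[N+:1]=[O:2].C=CC[CH:8]=[CH2:4]`

The ring in which the bonds change holds five atoms, O2, N1, N3, C4 and C8, and the step that closes it is drawn as `[N-:3]=[N+:1]=[O:2].C=CC[CH:8]=[CH2:4]>>C=CC[C@@H:8]1[O:2][N:1]=[N:3][CH2:4]1`. As drawn, from left to right, this step is a 1,3-dipolar cycloaddition of nitrous oxide to an alkene. Nitrous oxide is a chain of three atoms, N3, N1 and O2, drawn with N1 at its centre, a positive formal charge on N1 and a negative one on N3. The second reactant is an open chain of five carbons with a double bond at each end and a methylene carbon between them; its reacting double bond is C8-C4. The product is one neutral molecule, a five-membered ring built from all three atoms of nitrous oxide and both carbons of that double bond. Two bonds are new on the product side: O2-C8 forms at one end of the nitrous oxide chain, and N3-C4 forms at the other. O2-N1 drops to a single bond, C8-C4 drops to a single bond, and the two formal charges are gone. C4 is the methylene end of the alkene and carries no substituent. C8 carries an allyl group and becomes a stereocentre, drawn in one configuration. Both reaction energies are taken between the separate, relaxed molecules of the two sides, the reactant side's energy being taken off the product side's; the class is one in which two molecules become one; a single level serves throughout, B3LYP-D3(BJ)/def2-SVP in the gas phase, for geometries and harmonic frequencies too. This step's reaction energy is -10.4 kcal/mol in electronic energy and -7.0 kcal/mol with zero-point energy: a correction of +3.4 kcal/mol. Every vibration keeps some energy even at absolute zero, its zero-point energy; two molecules end as one, so free motion has turned into further vibrations, and the product side holds more zero-point energy. Across all classes, over 22,029 computed steps in which two molecules become one (none larger than 28 non-hydrogen atoms), the corrections centre on a median of +4.5 kcal/mol, with four in five between +3.4 kcal/mol and +5.6 kcal/mol; for a similar step of a class not counted here: add 4.5 kcal/mol to its electronic reaction energy; margin 1.1 kcal/mol. That margin comes from the classes counted, most of them cycloadditions, and holds less often outside them. +3.0 kcal/mol is the median correction of 152 counted steps of this one class; four in five of them lie from +2.5 kcal/mol to +3.4 kcal/mol; this step's own correction lies at the upper end of that range. Knowing the class sharpens the estimate: add 3.0 kcal/mol to the electronic reaction energy of a further step to reach the one with zero-point energy, margin 0.5 kcal/mol, that range's farthest reach from its median; such a margin covers the correction alone and says nothing of how accurate either reaction energy is. For this step the coarser estimate is -5.9 kcal/mol, the computed value -7.0 kcal/mol: 1.1 kcal/mol away, inside the coarser rule's margin of 1.1 kcal/mol. The class's rule, worked likewise: -10.4 kcal/mol plus 3.0 kcal/mol gives -7.4 kcal/mol, 0.4 kcal/mol from the computed -7.0 kcal/mol, inside the class's margin of 0.5 kcal/mol; of the two the class's rule lands nearer.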